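One bond has to be made and one has to be broken in `COc1cccc(/[CH:5]=[CH:7]/[CH2:9][Se@:3](C)=[O:6])c1>>COc1cccc([C@H:5]([CH:7]=[CH2:9])[O:6][Se:3]C)c1`: C5-O6 is the new bond, and C9-Se3 breaks.

Read the left side along the chain. C5 carries the benzene ring with its methoxy group, and a double bond joins C5 to C7. C7 is joined to C9, a methylene carbon, and C9 is bonded to Se3. Se3 carries a methyl group and the oxygen O6, drawn with a double bond to selenium. On this side Se3 is drawn as a stereocentre.

Now read the right side. O6 is bonded to both Se3 and C5, where on the left Se3 was its only partner. C5 now bears a hydrogen, the benzene ring, O6 and C7, and it is the stereocentre here. C7 and C9 make up a vinyl group with C9 as its methylene end. Se3 keeps its methyl group and has lost C9. On the drawing, C5-C7 drops to a single bond, C7-C9 rises to a double bond, and Se3-O6 drops to a single bond.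

The step drawn here, read from left to right, is a [2,3]-sigmatropic rearrangement of an allylic sulfoxide or selenoxide (the Mislow-Evans type). The reacting atoms Se3, O6, C5, C7 and C9 make a ring of five atoms at the transition state.

As a chemist planning work with this compound, I want two things from the calculation: where the top of the path lies and what its height is. With the structures read, we go to the path. Here the level is B3LYP-D3(BJ)/def2-SVP in the gas phase, energies are told in electronic energy and a barrier is measured from the minimum at the reactant end of the path, save where something else is named. Bond orders are Wiberg bond orders in the IAO basis and charges are IAO charges.

Watch C5-O6 and C9-Se3 on the way up the path. 25% into the stretch of the path in which the bonds change, the electronic energy at B3LYP-D3(BJ)/def2-SVP in the gas phase stands at 5.6 kcal/mol above the minimum at the reactant end of the path; C5-O6 is 2.45 Å long (bond order 0.12), C9-Se3 is 2.25 Å long (0.62).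

Where does the transition state lie? 50% of the stretch of the path in which the bonds change lies before the transition state.

How high is that saddle point? The climb to it comes out as a barrier of 8.3 kcal/mol at B3LYP-D3(BJ)/def2-SVP in the gas phase, in electronic energy, above the minimum at the reactant end of the path. Next to it comes a barrier of 16.2 kcal/mol at ωB97M-V/def2-TZVP//B3LYP-D3(BJ)/def2-SVP in the gas phase, in electronic energy, above the minimum at the reactant end of the path.

Is the transition state early, central or late? Early or late is judged here by the bond orders: on average the two forming and breaking bonds have come 42% of their way at the transition state (early under 40%, late over 60%), which makes it central; the place on the way, in per cent of the stretch, is a second measure. The path runs in one stage.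

Back to C5-O6 and C9-Se3, this time on the other side of the saddle point. 98% into the stretch of the path in which the bonds change, the electronic energy at B3LYP-D3(BJ)/def2-SVP in the gas phase stands at 5.9 kcal/mol below the minimum at the reactant end of the path; C5-O6 is 1.47 Å long (bond order 0.89), C9-Se3 is 3.07 Å long (0.03). From the point at 98% of that stretch the energy has 7.8 kcal/mol yet to fall to the minimum at the product end of the path. The step has a -13.7 kcal/mol reaction energy at B3LYP-D3(BJ)/def2-SVP in the gas phase, in electronic energy, between the minima at the two ends of the path.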